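Two bonds have to be made and broken in `CC(C)(C)O/[C:4]([CH:11]=[CH2:1])=[CH:6]/[CH:2]=[CH:8]\[CH3:7]>>CC(C)(C)O[C:4](=[CH:11]/[CH3:1])/[CH:6]=[CH:2]\[CH:8]=[CH2:7]`. H7-C1 forms. H7-C7 breaks. H7 leaves the methyl end at C7 and arrives at the methylene end at C1, and between these two carbons runs a chain through C8, C2, C6, C4 and C11. Along this chain the drawn structures move the double bonds: C7-C8 rises to a double bond, C2-C6 rises to a double bond and C4-C11 rises to a double bond, while C8-C2 drops to a single bond, C6-C4 drops to a single bond and C11-C1 drops to a single bond. The tert-butoxy group stands on C4 on both sides of the arrow.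

The step drawn here, read from left to right, is a [1,7]-sigmatropic hydrogen shift.

Two matters are open at this point. How high is the barrier of this one saddle point, and from where is it counted? And how far does the figure move when the structures stay as they are and the level of theory changes?

Throughout, energies are given in electronic energy at ωB97M-V/def2-TZVP//B3LYP-D3(BJ)/def2-SVP in the gas phase, unless something else is named, and a barrier is counted from the reactant at its lowest located minimum. The step has a 28.4 kcal/mol barrier in electronic energy above the reactant at its lowest located minimum at ωB97M-V/def2-TZVP//B3LYP-D3(BJ)/def2-SVP in the gas phase.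

One molecule enters the step, which leaves no separated partners to count from. The minimum at the reactant end of the path is a starting point of its own, however. Counted from there, the step has a 23.0 kcal/mol barrier in electronic energy above the minimum at the reactant end of the path at ωB97M-V/def2-TZVP//B3LYP-D3(BJ)/def2-SVP in the gas phase.

Next comes the level of theory. Keeping the structures of the saddle point and of the minima on both sides as B3LYP-D3(BJ)/def2-SVP gave them, the barrier in electronic energy above the reactant at its lowest located minimum in the gas phase is 22.9 kcal/mol at B3LYP-D3(BJ)/def2-SVP, 26.4 kcal/mol at M06-2X/6-311+G(d,p), 21.3 kcal/mol at PBE0-D3(BJ)/def2-SVP, 25.0 kcal/mol at ωB97X-D/def2-SVP and 28.4 kcal/mol at ωB97M-V/def2-TZVP.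

The comparison can also be made one level at a time, against the level that supplied the geometries. Set against B3LYP-D3(BJ)/def2-SVP, M06-2X/6-311+G(d,p)//B3LYP-D3(BJ)/def2-SVP raises the barrier, counted from the reactant at its lowest located minimum, by 3.5 kcal/mol, both in electronic energy in the gas phase. Next, set against B3LYP-D3(BJ)/def2-SVP, PBE0-D3(BJ)/def2-SVP//B3LYP-D3(BJ)/def2-SVP lowers the barrier, counted from the reactant at its lowest located minimum, by 1.6 kcal/mol, both in electronic energy in the gas phase. Then, set against B3LYP-D3(BJ)/def2-SVP, ωB97X-D/def2-SVP//B3LYP-D3(BJ)/def2-SVP raises the barrier, counted from the reactant at its lowest located minimum, by 2.1 kcal/mol, both in electronic energy in the gas phase.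

Where does the step lead? In `[CH2:7]=[CH:8]/[CH:2]=[CH:6]\[C:4](=[CH:11]/[CH3:1])OC(C)(C)C`, C1 is the methyl end and C7 the methylene end of the chain.

The path closes with a -1.0 kcal/mol reaction energy in electronic energy between the minima at the two ends of the path at B3LYP-D3(BJ)/def2-SVP in the gas phase.

The step ends with a -0.8 kcal/mol reaction energy in electronic energy between the minima at the two ends of the path at ωB97M-V/def2-TZVP//B3LYP-D3(BJ)/def2-SVP in the gas phase.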